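In `COC(=O)C[C:1]#[N+:7][S-:2].CO[C:9](C)=[CH2:6]>>COC(=O)C[C:1]1=[N:7][S:2][CH2:6][C@:9]1(C)OC`, C1-C9 and S2-C6 are the bonds to be made, while C1-N7 drops to a double bond and C9-C6 drops to a single bond. The step drawn here, read from left to right, is a 1,3-dipolar cycloaddition of a nitrile sulfide to an alkene. The nitrile sulfide `COC(=O)C[C:1]#[N+:7][S-:2]` holds its three reacting atoms in the chain C1, N7, S2, with a formal positive charge on N7 and a formal negative charge on S2. C1 bears a methylene group, and that methylene carries a methyl ester group. The alkene `CO[C:9](C)=[CH2:6]` is an enol ether: C9 bears a methoxy group and a methyl group, and C6 is a terminal methylene carbon. The new C1-C9 bond joins the nitrile carbon to the substituted alkene carbon, and the new S2-C6 bond joins the sulfur to the methylene end. The product `COC(=O)C[C:1]1=[N:7][S:2][CH2:6][C@:9]1(C)OC` is a neutral five-membered ring made up of C1, N7, S2, C6 and C9. In this ring, C9 is a stereocentre, drawn as a single configuration. Every barrier is taken from the separated molecules; barriers are told in electronic energy, at B3LYP-D3(BJ)/def2-SVP; the geometries are those optimised in the gas phase, and a solvent model enters by single-point energies on them. This step's barrier stands at 9.0 kcal/mol in the gas phase and at 13.3 kcal/mol in a conductor-like polarizable continuum model of acetonitrile; the shift with the change of medium is +4.3 kcal/mol. Among the steps counted for the class, 570 in all, the shift of the barrier has +2.6 kcal/mol as its median and +1.7 kcal/mol to +4.4 kcal/mol as the span of eight in ten; this step belongs to those counted and lies within that span. Should a further step of the class come up, the class's rule gives that step's barrier in the conductor-like model of acetonitrile as the one in the gas phase plus 2.6 kcal/mol, plus or minus 1.8 kcal/mol (so far does the span reach from its median); that margin is on the change of medium alone; more than half of the median shift is margin here (1.8 kcal/mol of 2.6 kcal/mol): the direction carries to a further step, the size much less so. With this step's own numbers the rule reads 9.0 kcal/mol plus 2.6 kcal/mol, or 11.6 kcal/mol; in the conductor-like model of acetonitrile the calculation finds 13.3 kcal/mol, a distance of 1.7 kcal/mol, inside the margin; had nothing been added, 4.3 kcal/mol would lie between the two.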